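`CCC[C@:2]12C(C)=[CH:5][C@H:8]([N:7]=[N:4]1)[N:1]=[N:6]2`

Which bonds among C2, C8 and the nitrogens N1, N4, N6 and N7 have to be made and broken in `CCC[C@:2]12C(C)=[CH:5][C@H:8]([N:7]=[N:4]1)[N:1]=[N:6]2>>CCC[c:2]1c(C)[cH:5][cH:8][n:7][n:4]1.[N:1]#[N:6]`?

The step drawn here, read from left to right, is a retro-Diels-Alder loss of dinitrogen from the bicyclic adduct of an azine and an alkyne.

C2-N6 and N1-C8 break. On the product side, no pair of atoms that stands apart in the adduct is newly joined.

What is the molecule on the left? The left side holds one molecule, `CCC[C@:2]12[N:6]=[N:1][C@H:8]([CH:5]=C1C)[N:7]=[N:4]2`, a bicycle with C2 and C8 as bridgeheads. Three bridges of two atoms each link them: N4 and N7, N6 and N1, and C5 with the carbon that bears a methyl group.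

What sits at the reacting atoms? C2 carries a propyl chain and C8 a hydrogen, and both are drawn as stereocentres.

What stands on the right? There are two molecules. One is `[N:1]#[N:6]`, dinitrogen, built from N1 and N6: N6-N1, a double bond in the adduct, is a triple bond here. The other is `CCC[c:2]1[n:4][n:7][cH:8][cH:5]c1C`, a six-membered ring of four carbons and two neighbouring nitrogens, running C2, the methyl-bearing carbon, C5, C8, N7, N4.

How are its ring bonds drawn? All six are drawn alike, as ring bonds of one kind. They include C2-N4, C8-N7 and C8-C5, single bonds in the adduct, and N7-N4, a double bond there.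

A reaction energy is the difference between the separate, relaxed molecules of the two sides; one set of geometries, optimised at B3LYP-D3(BJ)/def2-SVP, serves both levels; the comparison is of electronic energies in the gas phase.

This step's reaction energy reads -59.0 kcal/mol at B3LYP-D3(BJ)/def2-SVP and -63.2 kcal/mol at B3LYP-D3(BJ)/def2-TZVP: a shift of -4.2 kcal/mol.

Within the class, over 54 counted steps, the median shift is -4.2 kcal/mol and eight of ten fall between -4.8 kcal/mol and -4.0 kcal/mol; this step, one of those counted, lies inside that span.

On a further step of the class, the class's rule gives that step's reaction energy at B3LYP-D3(BJ)/def2-TZVP as the one at B3LYP-D3(BJ)/def2-SVP less 4.2 kcal/mol, allowing 0.6 kcal/mol (how far that span reaches from its median); that margin is on the change of level alone.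

Worked on this step, -59.0 kcal/mol less 4.2 kcal/mol makes -63.2 kcal/mol: the value at B3LYP-D3(BJ)/def2-TZVP, to the tenth; the rule aside, 4.2 kcal/mol separates the value at B3LYP-D3(BJ)/def2-SVP from the value at B3LYP-D3(BJ)/def2-TZVP.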